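Which bonds change, and between which labelled atoms, in the step `O=[N+]([O-])c1cccc([C@H:1]2[CH:2]=[CH:3][CH2:8][N:4]=[N:5]2)c1>>O=[N+]([O-])c1cccc(/[CH:1]=[CH:2]/[CH:3]=[CH2:8])c1.[N:4]#[N:5]`?

C1-N5 and C8-N4 have to break: these are the two bonds that link the nitrogen pair to the carbon chain. As drawn, from left to right, this step is a retro-Diels-Alder loss of dinitrogen from a 3,6-dihydropyridazine to a diene.

The reactant, `O=[N+]([O-])c1cccc([C@H:1]2[CH:2]=[CH:3][CH2:8][N:4]=[N:5]2)c1`, is a single molecule with a six-membered ring of four carbon atoms and two nitrogen atoms, in the sequence C1, C2, C3, C8, N4, N5. C2 and C3 share the ring's carbon-carbon double bond, and N4 and N5 share its nitrogen-nitrogen double bond. C1 is a stereocentre that carries one hydrogen and an aryl ring, and this aryl ring bears a nitro group in the meta position. C8 is a methylene carbon with two hydrogens.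

The product side holds two molecules. One is `O=[N+]([O-])c1cccc(/[CH:1]=[CH:2]/[CH:3]=[CH2:8])c1`, an open-chain diene with the aryl ring on C1 and a methylene end at C8. The other is dinitrogen, `[N:4]#[N:5]`, made of N4 and N5. No pair of atoms is bonded on the product side that is unbonded in the reactant; the new features are bond orders between atoms already joined. C1-C2 rises to a double bond, and C3-C8 rises to a double bond. C2-C3 drops to a single bond. N4-N5 rises to a triple bond. The double bond at C1-C2 is drawn trans, with the aryl ring and C3 on opposite sides, and C1 is a stereocentre no longer.

A reaction energy here is the product side's energy less the reactant side's, taken between the separate, relaxed molecules of the two sides; throughout this class one molecule becomes two; the geometries, the harmonic frequencies and the energies all come from one level, B3LYP-D3(BJ)/def2-SVP in the gas phase. A correction of -4.1 kcal/mol leads from this step's reaction energy of -37.6 kcal/mol in electronic energy to -41.7 kcal/mol with zero-point energy. Every vibration keeps some energy even at absolute zero, its zero-point energy; where one molecule splits, some of its vibrations turn into translation and rotation of the two parts, which takes from the product side's zero-point energy. Over all 8,144 computed steps in which one molecule becomes two, whatever their class, none larger than 24 non-hydrogen atoms, the median of the corrections is -3.8 kcal/mol and four in five fall between -5.0 kcal/mol and -2.4 kcal/mol; a step of an unknown class can go by this: take 3.8 kcal/mol off its electronic reaction energy, give or take 1.4 kcal/mol. Counting this class alone, 345 steps give a median correction of -4.0 kcal/mol, four in five between -4.3 kcal/mol and -3.7 kcal/mol; this step's own correction lies inside that range. Knowing the class sharpens the estimate: take 4.0 kcal/mol off the electronic reaction energy of a further step to reach the one with zero-point energy, margin 0.3 kcal/mol (how far that range reaches from its median); what the margin covers is the correction's spread, not the error of a reaction energy. On this step the coarser rule gives -41.4 kcal/mol against -41.7 kcal/mol computed: 0.3 kcal/mol apart, inside the coarser rule's margin of 1.4 kcal/mol. By the class's median, -37.6 kcal/mol less 4.0 kcal/mol, the estimate for this step is -41.6 kcal/mol: a gap of 0.1 kcal/mol to the computed -41.7 kcal/mol, inside the class's margin of 0.3 kcal/mol; on this step the class's rule is the closer of the two.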